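`CS[C:2](=[S:6])[O:3][CH2:9][CH2:7]C=O>>CS[C:2]([SH:6])=[O:3].O=C[CH:7]=[CH2:9]`

`CS[C:2](=[S:6])[O:3][CH2:9][CH2:7]CC#N>>CS[C:2]([SH:6])=[O:3].N#CC[CH:7]=[CH2:9]`

The two reactions drawn here belong to one class: read from left to right, each is a Chugaev elimination.

The single change between the two structures is the group on C7: a formyl group in the formyl member, a cyanomethyl group in the cyanomethyl member. Each reactant is a methyl xanthate ester of a primary alcohol. Its central carbon C2 carries a double bond to S6, a methylthio group and a single bond to O3; O3 is joined to the methylene carbon C9, and C9 to C7, which bears H7. In both members the H7-S6 bond forms, while the H7-C7 and C9-O3 bonds break. The C7-C9 bond rises to a double bond, the O3-C2 bond rises to a double bond, and the C2-S6 bond drops to a single bond. The varied group is attached directly to C7, an atom that gives up H7 and ends as one carbon of the new alkene. In the formyl member the carbonyl carbon of that group is bonded to C7; in the cyanomethyl member a methylene carbon stands between C7 and the cyano group. Both members give the same sulfur-containing product, a methyl dithiocarbonate in which C2 is double-bonded to O3 and S6 carries the former H7. The second product is acrolein from the formyl member and allyl cyanide from the cyanomethyl member.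

One set of geometries, from B3LYP-D3(BJ)/def2-SVP, serves both levels; both members' barriers are counted from the reactant at its lowest located minimum; the numbers compared are electronic energies in the gas phase; which barrier is the lower is said only for gaps over 1.0 kcal/mol. For the formyl member the barrier at B3LYP-D3(BJ)/def2-SVP is 35.1 kcal/mol, for the cyanomethyl member it is 41.0 kcal/mol: the formyl member has the lower one, by 5.9 kcal/mol. The barriers at ωB97M-V/def2-TZVP are 40.5 kcal/mol for the formyl member and 46.1 kcal/mol for the cyanomethyl member; the formyl member's is the lower by 5.6 kcal/mol. The change from B3LYP-D3(BJ)/def2-SVP to ωB97M-V/def2-TZVP moves the formyl member's barrier by +5.4 kcal/mol and the cyanomethyl member's by +5.1 kcal/mol; the gap, the cyanomethyl member's barrier less the formyl member's, goes from +5.9 kcal/mol to +5.6 kcal/mol: a move of 0.3 kcal/mol. Over 74 counted pairs, made of 90 reactions of this class, a single barrier moves by a median of 6.0 kcal/mol, the gap of a pair by a median of 0.6 kcal/mol, signs left aside; eight of ten gaps keep within 1.2 kcal/mol; where the gap is called at B3LYP-D3(BJ)/def2-SVP, in 55 pairs, the order holds at ωB97M-V/def2-TZVP in 45, turns in none and is too close to call in 10; this pair is among those counted. With a further pair of the class in view, the gap at ωB97M-V/def2-TZVP is usually found within 1.2 kcal/mol of the gap at B3LYP-D3(BJ)/def2-SVP; against a gap's 0.6 kcal/mol, a barrier's own median move is 6.0 kcal/mol: twice as much or more; what is counted is how the change of level carries through a pair, not the error of either level. The gap of this pair moves by 0.3 kcal/mol, which lies within the 1.2 kcal/mol of eight in ten; and the order stands: the lower barrier is the formyl member's at B3LYP-D3(BJ)/def2-SVP and at ωB97M-V/def2-TZVP.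

How often such an estimate holds was counted on some computed cases of the class; for further cases it may hold less often.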